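In `CC[c:2]1[n:4][n:7](CC)[c:8](=O)[o:6]1>>CC[C:2]#[N+:4][N-:7]CC.O=[C:8]=[O:6]` no new bond has to be made, and two have to break, C2-O6 and N7-C8. As drawn, from left to right, this step is a loss of carbon dioxide from a 1,3,4-oxadiazol-2(3H)-one to a nitrile imine. On the left stands one molecule, `CC[c:2]1[n:4][n:7](CC)[c:8](=O)[o:6]1`, a five-membered ring built from C2, N4, N7, C8 and O6. C2 carries an ethyl group and is bonded to the ring oxygen O6 and to N4. N7 carries the second ethyl group and is bonded to N4 and to C8. C8 is the carbonyl carbon of the ring: besides N7 and O6 it holds an exocyclic oxygen through a double bond. On the right stand two molecules. The open-chain one, `CC[C:2]#[N+:4][N-:7]CC`, has neither C8 nor O6 in it. There C2 has two partners, its ethyl group and N4, and C2-N4 is drawn as a triple bond. N4 bears a positive formal charge, and N7, with its ethyl group and N4 as its two partners, bears a negative formal charge. The other molecule, `O=[C:8]=[O:6]`, is carbon dioxide, built from C8, O6 and the exocyclic oxygen. In it C8-O6 rises to a double bond, and C8 has two double bonds to oxygen. One set of geometries, optimised at B3LYP-D3(BJ)/def2-SVP, serves both levels; all energies are electronic energies in the gas phase; by reaction energy is meant the difference between the separate, relaxed molecules of the two sides. For this step the calculation gives a reaction energy of 52.3 kcal/mol at M06-2X/def2-TZVP and of 54.3 kcal/mol at ωB97M-V/def2-TZVP; the shift is +2.0 kcal/mol. For this class (111 counted steps), the same change of level shifts the reaction energy by +2.5 kcal/mol in the median, by +1.6 kcal/mol to +3.8 kcal/mol in eight of ten; this step, one of those counted, lies inside that span. For a further step in this class, add 2.5 kcal/mol to its reaction energy at M06-2X/def2-TZVP to estimate the one at ωB97M-V/def2-TZVP, usually to within 1.3 kcal/mol (how far that span reaches from its median); such a margin covers the move from one level to the other and says nothing of the error left at the second. On this step: 52.3 kcal/mol plus 2.5 kcal/mol gives 54.8 kcal/mol, where ωB97M-V/def2-TZVP gives 54.3 kcal/mol, a gap of 0.5 kcal/mol, inside the margin.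

How often such an estimate holds was counted on some computed cases of the class; for further cases it may hold less often.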